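What has to happen to the bonds in `CC[C:5](/[CH:4]=[N:1]/c1ccc(F)cc1)=[N+:9]=[N-:7]>>CC[c:5]1[cH:4][n:1](-c2ccc(F)cc2)[n:7][n:9]1`?

As drawn, from left to right, this step is a ring closure of an alpha-diazoimine to a 1,2,3-triazole.

The bond to be made is N1-N7, and it is the one new link between two atoms; the drawing shows no link broken outright. N7 is the terminal nitrogen of the diazo unit in `CC[C:5](/[CH:4]=[N:1]/c1ccc(F)cc1)=[N+:9]=[N-:7]`, drawn with a negative formal charge, and N9 beside it is drawn with a positive one. N1 is the imine nitrogen of the same molecule, double-bonded to C4. It is an open chain on the left of the arrow, and N1-N7 closes it. The product `CC[c:5]1[cH:4][n:1](-c2ccc(F)cc2)[n:7][n:9]1` is a ring of five atoms, three of them nitrogen, and it carries no formal charge. In its Kekulé drawing, N1-C4 and C5-N9 drop to single bonds and C4-C5 rises to a double bond. N1 changes from a two-connected imine nitrogen to a three-connected ring nitrogen, and N7 from a one-connected end of a chain to a two-connected ring atom. At C4 sits a hydrogen, at C5 the ethyl group, and at N1 the fluorophenyl group, whose fluorine stands para to N1.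

Everything here is at B3LYP-D3(BJ)/def2-SVP in the gas phase, the geometries and harmonic frequencies too; the two reaction energies told here are taken between the minima at the two ends of the path, as the product side's energy less the reactant side's; throughout this class one molecule becomes another; for the free energies every species is an ideal gas at 1 atm and 298.15 K; the entropy term is minus the temperature times the change of entropy, product side less reactant side, a plus sign for entropy lost. This step's reaction energy is -20.4 kcal/mol in electronic energy and -16.9 kcal/mol in free energy: a correction of +3.5 kcal/mol. The correction splits into +1.3 kcal/mol from zero-point energy and thermal enthalpy and +2.2 kcal/mol from the entropy term. Over all 676 computed steps in which one molecule becomes another, whatever their class, none larger than 25 non-hydrogen atoms, the corrections have +0.7 kcal/mol as their median, and four in five of them lie from -1.7 kcal/mol to +3.7 kcal/mol; without a class to go by, the rule by the count of molecules gives the estimate: the electronic reaction energy itself, with a margin of 3.7 kcal/mol. Among 39 counted steps of this class the median correction is +3.4 kcal/mol; +2.9 kcal/mol to +3.9 kcal/mol holds four in five; the step told here stands inside that range. On a further step of the class the estimate of the reaction energy in free energy is its electronic reaction energy plus 3.4 kcal/mol, with a margin of 0.5 kcal/mol, which is that range's greatest distance from the median and holds at least four in five of the counted corrections; it is the correction's spread that the margin measures: how accurate the reaction energy is at this level is another matter. Here the rule by the count of molecules leaves -20.4 kcal/mol as it stands, and the calculation gives -16.9 kcal/mol: a gap of 3.5 kcal/mol, inside that rule's margin of 3.7 kcal/mol. By the class's median, -20.4 kcal/mol plus 3.4 kcal/mol, the estimate for this step is -17.0 kcal/mol: a gap of 0.1 kcal/mol to the computed -16.9 kcal/mol, inside the class's margin of 0.5 kcal/mol; the nearer estimate is the class's.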